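Let us begin with the groups on the alkyne as drawn: in `C[C:8]#[C:1]C(F)F`, C8 carries a methyl group and C1 carries the difluoromethyl group. Its partner is diazomethane, `[CH2:3]=[N+:4]=[N-:2]`, with C3 as the methylene end and N2 as the terminal nitrogen beside the central N4. We write the whole step as `[CH2:3]=[N+:4]=[N-:2].C[C:8]#[C:1]C(F)F>>C[C:8]1=[C:1](C(F)F)[N:2]=[N:4][CH2:3]1`. Two new bonds form, C3-C8 and N2-C1. The drawn product holds a ring of five atoms.

Now we make one change: the difluoromethyl group on C1 gives way to the 3-nitrophenyl group, in `C[C:8]#[C:1]c1cccc([N+](=O)[O-])c1`. The methyl group on C8 and diazomethane stay as they are. The change sits directly on C1, an atom of the new N2-C1 bond.

What should that do? The forecaster reasoned that the group on C1 would decide the barrier. The forecaster pictured negative charge building up on C1 in the transition state. It argued that a group would speed the addition by easing that charge and pulling down the acceptor orbital of the alkyne. The forecaster thought that conjugation of the 3-nitrophenyl ring with the triple bond should do both, with the nitro group reinforcing it through the sigma framework. The forecaster assumed that the difluoromethyl group would withdraw only inductively. It expected a tighter complex of the aryl alkyne with diazomethane to consume some of the advantage. The forecaster concluded that the 3-nitrophenyl member would have the lower barrier by a definite gap.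

Unless the sentence names something else, read every energy as electronic energy at ωB97M-V/def2-TZVP on geometries from B3LYP-D3(BJ)/def2-SVP in the gas phase and every barrier as measured from the complex of the two partners. The blind forecast that the 3-nitrophenyl member would have the lower barrier does not hold: the barrier in electronic energy above the complex of the two partners at ωB97M-V/def2-TZVP//B3LYP-D3(BJ)/def2-SVP in the gas phase for the 3-nitrophenyl member, 21.3 kcal/mol, is higher than that for the difluoromethyl member, 19.0 kcal/mol. On the size of the gap, the blind forecast of 2.0 kcal/mol for the gap by which the 3-nitrophenyl member would lie below the other, both barriers taken in electronic energy above the complex of the two partners at ωB97M-V/def2-TZVP//B3LYP-D3(BJ)/def2-SVP in the gas phase, came out 4.3 kcal/mol too large. Member against member, the barrier in electronic energy above the complex of the two partners at ωB97M-V/def2-TZVP//B3LYP-D3(BJ)/def2-SVP in the gas phase of the 3-nitrophenyl member lies 2.3 kcal/mol above that of the difluoromethyl member.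

We turn to the saddle points, where the reacting atoms form a ring of five atoms in each member. The varied group stands on C1. We ask about N2-C1, then about C3-C8. For the progress of the bonds, bond orders are Wiberg bond orders in the IAO basis, at B3LYP-D3(BJ)/def2-SVP. The two members are about the same in the mean share of their change in bond order that the two forming bonds have made, the share of its change in bond order that C3-C8 has made and the share of its change in bond order that N2-C1 has made, all at the transition state. The transition state is early in both members. Inside the 3-nitrophenyl member, at the transition state of the 3-nitrophenyl member, C3-C8 is further along than N2-C1.

How evenly do the two forming bonds move? The synchronicity at the transition state of the 3-nitrophenyl member, 0.69, is smaller than that at the transition state of the difluoromethyl member, 0.81.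

Where does the step end? The reaction energy in electronic energy between the minima at the two ends of the path at ωB97M-V/def2-TZVP//B3LYP-D3(BJ)/def2-SVP in the gas phase for the 3-nitrophenyl member, -51.6 kcal/mol, is higher than that for the difluoromethyl member, -54.7 kcal/mol.

How far does the effect hang on the method? The calculation also has a barrier of 17.8 kcal/mol in electronic energy above the complex of the two partners at B3LYP-D3(BJ)/def2-SVP in the gas phase for the difluoromethyl member. Beside it stands a barrier of 18.8 kcal/mol in electronic energy above the complex of the two partners at B3LYP-D3(BJ)/def2-SVP in the gas phase for the 3-nitrophenyl member.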